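Student: How does the hydroxyl oxygen end up on the acetyl carbon, and what does the trip cost?

Start at the reactant end of the path, with every bond still as drawn. The molecule is `C[C:2](=O)[C@:1](C)(N)[CH2:8][OH:4]`. C1 is the central carbon: it carries a methyl group, an amino group, the acetyl carbon C2 and the methylene carbon C8. C8 in turn carries the hydroxyl oxygen O4. The products are `C[C:1](N)=[CH2:8]` and `C[C:2](=O)[OH:4]`, an enamine and acetic acid.

Compare the two sides and the list of changes writes itself. O4 is attached to C8 at the start and to C2 at the end, so C8-O4 breaks and C2-O4 forms. The acetyl group leaves the central carbon, so C1-C2 breaks. What remains between the central carbon and the methylene carbon is C1-C8, which rises to a double bond. The atoms C1, C2, O4 and C8 are the ones involved, and at the transition state the reacting atoms form a ring of four atoms.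

That leaves several questions open. Does the path run through one stage or through several? Where on it does the transition state lie? How high is the barrier?

Two conventions come first. For all that concerns how far a bond has changed, the bond orders are of Wiberg's kind, in the IAO basis. For the energies, the level is B3LYP-D3(BJ)/def2-SVP in the gas phase and the energies are given in electronic energy, unless something else is named; a barrier is counted from the minimum at the reactant end of the path.

On the shape of the path, the path has a single stage. Now walk along it and stop on the way up. Look at the distance from O4 to the acetyl carbon, and at the two bonds that have to open: at 25% of the stretch of the path in which the bonds change the electronic energy at B3LYP-D3(BJ)/def2-SVP in the gas phase is 41.1 kcal/mol above the minimum at the reactant end of the path, with C2-O4 at 1.86 Å (bond order 0.28), C1-C2 at 1.69 Å (0.79), C8-O4 at 1.67 Å (0.82).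

Where is the top? According to the calculation, the transition state comes at 50% of the stretch of the path in which the bonds change, and judged by how far the bond changes have come, the transition state is central.

What about each bond's own midpoint? For the new bond, C2-O4 is half changed at 46% of the stretch of the path in which the bonds change. For the two that open, C1-C2 is half changed at 51% of that stretch, and C8-O4 is half changed at 46% of that stretch.

Now stop once more, on the product side of the top. The things to look at are the link from the acetyl carbon to the central carbon, the link from O4 to the methylene carbon, and the acid's new bond: at 76% of the stretch of the path in which the bonds change the electronic energy at B3LYP-D3(BJ)/def2-SVP in the gas phase is 43.7 kcal/mol above the minimum at the reactant end of the path, with C2-O4 at 1.49 Å (bond order 0.84), C1-C2 at 2.19 Å (0.15), C8-O4 at 2.17 Å (0.05).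

Finally, the cost you asked about. The top of this path corresponds to a 63.9 kcal/mol barrier in electronic energy above the minimum at the reactant end of the path at B3LYP-D3(BJ)/def2-SVP in the gas phase. A single-point energy on the same geometries yields a 68.0 kcal/mol barrier in electronic energy above the minimum at the reactant end of the path at ωB97M-V/def2-TZVP//B3LYP-D3(BJ)/def2-SVP in the gas phase.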